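I start with the bonds to make and break in `CC(C)[C:9]1=[CH:3][CH2:6][S:2](=O)(=O)[C@H:1]1C>>CC(C)/[C:9]([CH:3]=[CH2:6])=[CH:1]/C.O=[S:2]=O`. C6-S2 breaks. C1-S2 breaks. C6-C3 rises to a double bond. C9-C1 rises to a double bond. C3-C9 drops to a single bond. S2 leaves with both its oxygens. The ring of five atoms is gone from the products. As drawn, from left to right, this step is a cheletropic loss of sulfur dioxide from a 3-sulfolene to a diene.

I take the saddle point of this step. How high is it? Which number do I call its barrier? I commit to one convention before I quote anything. Barriers are counted from the reactant at its lowest located minimum; unless something else is named they are given in electronic energy, in the gas phase, at ωB97M-V/def2-TZVP//B3LYP-D3(BJ)/def2-SVP.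

My base number comes now. The saddle point stands at a 38.5 kcal/mol barrier in electronic energy above the reactant at its lowest located minimum at ωB97M-V/def2-TZVP//B3LYP-D3(BJ)/def2-SVP in the gas phase.

Now I go through the kinds of energy, one at a time. Zero-point energy is the vibrational energy that a molecule keeps even at its lowest vibrational level. I put that term in. Now the step carries a 36.3 kcal/mol barrier in electronic energy with zero-point energy above the reactant at its lowest located minimum at ωB97M-V/def2-TZVP//B3LYP-D3(BJ)/def2-SVP in the gas phase. I want the shift on its own too. Going from electronic energy to electronic energy with zero-point energy at B3LYP-D3(BJ)/def2-SVP in the gas phase lowers the barrier, counted from the reactant at its lowest located minimum, by 2.2 kcal/mol.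

On to the next kind. I write down a 36.7 kcal/mol barrier in enthalpy above the reactant at its lowest located minimum at ωB97M-V/def2-TZVP//B3LYP-D3(BJ)/def2-SVP in the gas phase.

Free energy comes now, the harmonic form to begin with. I note a 35.8 kcal/mol barrier in free energy (harmonic, 1 atm) above the reactant at its lowest located minimum at ωB97M-V/def2-TZVP//B3LYP-D3(BJ)/def2-SVP in the gas phase. I take the shift for this kind as well. Going from electronic energy to free energy (harmonic, 1 atm) at B3LYP-D3(BJ)/def2-SVP in the gas phase lowers the barrier, counted from the reactant at its lowest located minimum, by 2.7 kcal/mol.

Now I change the treatment of the low modes. The step then has a 35.7 kcal/mol barrier in free energy (low modes after Grimme, 1 atm) above the reactant at its lowest located minimum at ωB97M-V/def2-TZVP//B3LYP-D3(BJ)/def2-SVP in the gas phase.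

The standard state is the last thing to change. For the harmonic form I note a 35.8 kcal/mol barrier in free energy (harmonic, 1 M) above the reactant at its lowest located minimum at ωB97M-V/def2-TZVP//B3LYP-D3(BJ)/def2-SVP in the gas phase. For the other treatment I note a 35.7 kcal/mol barrier in free energy (low modes after Grimme, 1 M) above the reactant at its lowest located minimum at ωB97M-V/def2-TZVP//B3LYP-D3(BJ)/def2-SVP in the gas phase.

Now the zero of the count. The path offers a starting point of its own. How high is the saddle point over it? Here I write a 37.7 kcal/mol barrier in electronic energy above the minimum at the reactant end of the path at ωB97M-V/def2-TZVP//B3LYP-D3(BJ)/def2-SVP in the gas phase.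

Where does the step lead? I close the path with a reaction energy of 15.8 kcal/mol in electronic energy between the minima at the two ends of the path at ωB97M-V/def2-TZVP//B3LYP-D3(BJ)/def2-SVP in the gas phase. One more figure belongs to the same path. There I note a reaction energy of 2.1 kcal/mol in electronic energy between the minima at the two ends of the path at B3LYP-D3(BJ)/def2-SVP in the gas phase.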